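The reactant is a three-membered ring of two carbons and one nitrogen, with an aldehyde group on one of the carbons. The drawing gives the whole step: `[C@@H]1([CH:5]=[O:4])[NH:9][CH2:8]1>>[C@@H]1([CH2:5][OH:4])[N:9]=[CH:8]1`. The ring carbon that bears the aldehyde group carries no label, and its neighbours in the ring are N9 and C8. N9 bears H9, C8 bears H8 and a second hydrogen, and the aldehyde group itself is C5 double-bonded to O4. So the two hydrogens that move sit on neighbouring ring atoms, and the atoms that receive them sit in the aldehyde group.

Which bonds must change? C5-H8 and O4-H9 form, and C8-H8 and N9-H9 break. C8-N9 rises to a double bond, and O4-C5 drops to a single bond. The reacting atoms form a ring of six atoms at the transition state.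

What should happen, judging by the structures alone? The forecaster reasoned that H9 would travel as a protic hydrogen to a basic oxygen. It reasoned that this motion should be cheap and should run ahead. The forecaster expected H8 to travel as a hydride-like hydrogen out of a stiff bond on the small ring, and it thought this motion should be the expensive one that lags. The forecaster concluded that O4-H9 would be largely formed before C5-H8 started to form. The forecaster pictured one transition state and a path that would run in two stages. The forecaster judged that a double bond inside so small a ring would make the step uphill, and it reasoned that an uphill step would place the transition state late. The forecaster expected the paired transfer through that ring to be costly, and it put a figure on the barrier.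

How far have the bonds come on the way up, and at what energy? Two conventions come into play here. What follows is electronic energy at B3LYP-D3(BJ)/def2-SVP in the gas phase wherever nothing else is named, with each barrier counted from the minimum at the reactant end of the path. By bond order is meant the Wiberg bond order in the IAO basis, by charge the IAO charge. The place to look is the set of four bonds to the two moving hydrogens, at a point on the climb. At 27% of the stretch of the path in which the bonds change the electronic energy at B3LYP-D3(BJ)/def2-SVP in the gas phase is 71.9 kcal/mol above the minimum at the reactant end of the path, with C5-H8 at 1.51 Å (bond order 0.30), O4-H9 at 1.71 Å (0.11), C8-H8 at 1.47 Å (0.57), N9-H9 at 1.05 Å (0.79).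

Where is the top of the climb? The transition state comes at 45% of the stretch of the path in which the bonds change. On its position, the blind forecast that the transition state would be late does not hold: judged by how far the bond changes have come, the transition state is central. And how do the moving bonds stand against each other at that saddle point? At the transition state, C8-H8 is further along than N9-H9, and C5-H8 is further along than O4-H9 at the transition state. At the transition state, N9-H9 and O4-H9 are about equally far along.

How high is the saddle point? The transition state carries a barrier in electronic energy above the minimum at the reactant end of the path at B3LYP-D3(BJ)/def2-SVP in the gas phase that comes to 82.9 kcal/mol. Beside it stands a barrier in electronic energy above the minimum at the reactant end of the path at ωB97M-V/def2-TZVP//B3LYP-D3(BJ)/def2-SVP in the gas phase that comes to 87.1 kcal/mol. The blind forecast of 55.0 kcal/mol for the barrier in electronic energy above the minimum at the reactant end of the path at B3LYP-D3(BJ)/def2-SVP in the gas phase came out 27.9 kcal/mol too low.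

How do the four changes line up along the path? Take H8 alone, which moves from C8 to C5. Along the path C8-H8 and C5-H8 change together. C8-H8 is half changed at 32% of the stretch of the path in which the bonds change, and C5-H8 is half changed at 36% of that stretch. Now take H9, which moves from N9 to O4. N9-H9 is half changed at 62% of that stretch, and O4-H9 is half changed at 62% of that stretch.

Next, set the two hydrogens against each other. Along the path C8-H8 changes before N9-H9, and along the path O4-H9 lags behind C8-H8. Along the path N9-H9 lags behind C5-H8. The pair still to read is O4-H9 and C5-H8. The blind forecast that O4-H9 would change before C5-H8 along the path does not hold: along the path O4-H9 lags behind C5-H8. As for the overall form of the path, the forecast that the path would run in two stages does not hold: the path runs in one stage.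

Past the saddle point, look once more at the same four bonds. At 52% of the stretch of the path in which the bonds change the electronic energy at B3LYP-D3(BJ)/def2-SVP in the gas phase is 81.5 kcal/mol above the minimum at the reactant end of the path, with C5-H8 at 1.22 Å (bond order 0.74), O4-H9 at 1.50 Å (0.29), C8-H8 at 1.84 Å (0.14), N9-H9 at 1.16 Å (0.61). The point at 52% of that stretch is not the path's end: its energy stands 57.6 kcal/mol above the minimum at the product end of the path. The step carries a 23.9 kcal/mol reaction energy in electronic energy between the minima at the two ends of the path at B3LYP-D3(BJ)/def2-SVP in the gas phase.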